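Which groups sit on the reacting atoms? The step as drawn is `Fc1ccccc1[C@:8]12[CH:10]=[CH:1][C@H:2]([CH:4]=[CH:5]1)[CH2:11][CH2:6]2>>Fc1ccccc1-[c:8]1[cH:10][cH:1][cH:2][cH:4][cH:5]1.[CH2:11]=[CH2:6]`. C8 is a bridgehead of the bicycle and bears the fluorophenyl ring, with the fluorine on the ring carbon next to the point of attachment. C2 is the opposite bridgehead and bears one hydrogen.

What links the two bridgeheads? Three bridges do: C10 and C1 with a double bond between them, C5 and C4 with a double bond between them, and the two methylene groups C6 and C11 with a single bond between them. C8, C10, C1, C2, C4 and C5 make up a six-membered ring, and the methylene bridge spans that ring from C8 to C2. The two double bonds of the ring are kept apart by the bridgeheads, both of which are saturated carbons.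

Which bonds have to change? Two bonds break: C8-C6 and C2-C11. C11-C6 rises to a double bond, and this pair of carbons leaves as ethylene. With those two bonds gone, C8 keeps the aryl carbon, C10 and C5, and C2 keeps its hydrogen, C1 and C4, so both are three-coordinate ring carbons. C8-C10, C8-C5, C1-C2 and C2-C4 gain double-bond character, and C10-C1 and C4-C5 cease to be isolated double bonds and join the six bonds of a new phenyl ring.

What becomes of the fluorophenyl ring? It takes no part in the bond changes: it stands on C8 on both sides of the arrow, and the product is a fluorobiphenyl.

How high is the barrier to this loss of ethylene?

Energies are electronic, at B3LYP-D3(BJ)/def2-SVP; the barrier is counted from the minimum at the reactant end of the path; each number in a solvent rests on single points at the gas-phase geometries and is set against the gas phase; 0.5 kcal/mol or less counts as about the same. The calculation gives a barrier of 25.3 kcal/mol in the gas phase for breaking C8-C6 and C2-C11.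

In acetonitrile the conductor-like model lowers the barrier by 0.2 kcal/mol and SMD raises it by 0.2 kcal/mol: both count as about the same as in the gas phase. In toluene the conductor-like model lowers the barrier by 0.1 kcal/mol and SMD raises it by 0.4 kcal/mol: both count as about the same as in the gas phase. Acetonitrile and toluene leave the barrier about where the other does, 0.1 kcal/mol apart, both in the conductor-like model.

The charges are IAO charges. The labelled atoms are the bridgeheads C8 and C2, the alkene carbons C10, C1, C4 and C5, and the methylene carbons C6 and C11; at them C8-C6 and C2-C11 break, C11-C6 rises to a double bond, and C8-C10, C8-C5, C1-C2, C2-C4, C10-C1 and C4-C5 become the bonds of the new phenyl ring. Signs aside, the labelled atoms bear about as much charge at the transition state as at the reactant end of the path. Take 100 steps computed alike whose labelled atoms bear about as much charge, signs aside, at the transition state: acetonitrile in the conductor-like model lowers the barrier in 48 of them, leaves it about the same in 35 and raises it in 17; this step is among the 35 with about the same barrier; in SMD acetonitrile leaves this step's barrier about the same. This step's gas-phase barrier is better taken from ωB97M-V/def2-TZVP, which on the same geometries gives 32.7 kcal/mol.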